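Which bonds have to be made and which broken in `C1COC(C[C:7]#[CH:5])O1.C[BH:2]C>>C[B:2](C)/[CH:5]=[CH:7]/CC1OCCO1`? C5-B2 and C7-H2 are the two new bonds, and B2-H2 is the one that breaks. C5-C7 is a triple bond on the left of the arrow and a double bond on the right. The step drawn here, read from left to right, is a hydroboration of an alkyne by a free monomeric borane, boron and hydrogen adding to one side over four centres. Partner A is `[CH:5]#[C:7]CC1OCCO1`, which bears C5 and C7, and partner B is `C[BH:2]C`, which bears B2 and H2.

Now look at what sits on the reacting atoms. C5 is the end of the chain and carries one hydrogen of its own. C7 carries a methylene group. That methylene is joined to a five-membered ring with two oxygens in it. B2 carries two methyl groups besides H2. What do you want to know next? How far has each new bond come at the saddle point, how much has B2-H2 stretched by then, and does one new bond run ahead of the other?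

Go to the transition state. The optimised structure has lengths of 1.77 Å for C5-B2 and 1.90 Å for C7-H2 and 1.24 Å for B2-H2 at the transition state. Where did the path begin? Partner B enters with a B2-H2 distance of 1.22 Å at the reactant end of the path. And where is it going? The product end has a C5-B2 distance of 1.56 Å at the product end of the path and a C7-H2 distance of 1.10 Å.

Now put a figure on progress. By bond order is meant the Wiberg bond order in the IAO basis, at B3LYP-D3(BJ)/def2-SVP. Which of the two new bonds has come further? The bond order of C5-B2 at the transition state, 0.55, is larger than that of C7-H2, 0.11. Measured against each bond's own journey, C5-B2 has covered 50% of the way to its product bond order at the transition state, and C7-H2 has covered 11% of the way to its product bond order. And the bond that breaks? B2-H2 has covered 19% of the way to its product bond order. What about the sequence? Along the path C5-B2 changes before C7-H2. Is there a stop on the way? The path runs in one stage. Where between the two ends does this saddle point lie? On average the three forming and breaking bonds stand at 27% of their change in bond order at the transition state, and this is an early transition state.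

Now for the energies. Unless the sentence names something else, read every energy as electronic energy at ωB97M-V/def2-TZVP on geometries from B3LYP-D3(BJ)/def2-SVP in the gas phase and every barrier as measured from the complex of the two partners. How high is the climb? The calculation gives a barrier that comes to 6.4 kcal/mol in electronic energy above the complex of the two partners at ωB97M-V/def2-TZVP//B3LYP-D3(BJ)/def2-SVP in the gas phase. What does it cost to bend each partner into shape? The electronic distortion energy of partner A at B3LYP-D3(BJ)/def2-SVP in the gas phase, 7.0 kcal/mol, is smaller than that of partner B, 19.3 kcal/mol. Against that cost stands an electronic interaction energy of -26.8 kcal/mol between the two distorted partners at the transition state at B3LYP-D3(BJ)/def2-SVP in the gas phase. Which pairing of frontier orbitals lies closer? The gap from the HOMO of partner A to the LUMO of partner B at B3LYP-D3(BJ)/def2-SVP, 6.2 eV, is smaller than the gap from the HOMO of partner B to the LUMO of partner A at B3LYP-D3(BJ)/def2-SVP, 9.3 eV. Where does the step end? The path closes with a reaction energy of -46.0 kcal/mol in electronic energy between the minima at the two ends of the path at ωB97M-V/def2-TZVP//B3LYP-D3(BJ)/def2-SVP in the gas phase.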